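`C[C@:5]1(c2cccc(C#N)c2)[CH:4]=[CH:8][O:3]1>>C/[C:5](c1cccc(C#N)c1)=[CH:4]/[CH:8]=[O:3]`

`C[C@@:5]1(C(F)F)[CH:4]=[CH:8][O:3]1>>C/[C:5](C(F)F)=[CH:4]/[CH:8]=[O:3]`

One class holds both reactions shown: taken from left to right as drawn, either one is a four-electron ring opening of a 2H-oxete.

The single change between the two structures is the group on C5: the 3-cyanophenyl member carries a 3-cyanophenyl group there, and the difluoromethyl member carries a difluoromethyl group. On the left-hand side of each reaction stands a four-membered ring of C5, C4, C8 and O3, with a double bond between C4 and C8. On the right-hand side of each stands an open chain in which these atoms run in the sequence C5, C4, C8, O3. The same bonds change in both members. O3-C5 breaks. O3-C8 rises to a double bond, C4-C5 rises to a double bond, and C8-C4 drops to a single bond. The changed group sits directly on C5, an atom whose bonds change, on both sides of each reaction: on a ring atom bonded to O3 on the left, and on a carbon of the new double bond to C4 on the right. In the 3-cyanophenyl member, the cyano group stands further off, on the benzene ring, meta to the ring carbon bonded to C5. In the difluoromethyl member, both fluorine atoms stand on the carbon bonded to C5.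

Neither the level nor the medium changes: each number is a reaction energy at B3LYP-D3(BJ)/def2-SVP in the gas phase; lower means further towards the negative; at 1.0 kcal/mol or less apart, two reaction energies are too close to call; both reaction energies are defined alike: the difference between the reactant and the product, each at its lowest located minimum, with the left-hand side subtracted; the structures of reactants and products were optimised once, at B3LYP-D3(BJ)/def2-SVP, and their harmonic frequencies come from that level too; in the zero-point-corrected energy each molecule's electronic energy is raised by the zero-point energy of its harmonic vibrations.

In electronic energy the reaction energy of the 3-cyanophenyl member is -27.5 kcal/mol and that of the difluoromethyl member -24.9 kcal/mol; the 3-cyanophenyl member's reaction energy is the lower of the two, by 2.6 kcal/mol.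

Taken in the zero-point-corrected energy, the reaction energy is -27.9 kcal/mol in the 3-cyanophenyl member's case and -25.3 kcal/mol in the difluoromethyl member's; the 3-cyanophenyl member's reaction energy is the lower of the two, by 2.6 kcal/mol.

Subtracting the 3-cyanophenyl member's reaction energy from the difluoromethyl member's gives the energy of a formal exchange: the difluoromethyl member's reaction forwards, the 3-cyanophenyl member's backwards.

The step from electronic energy to the zero-point-corrected energy changes the reaction energy of the 3-cyanophenyl member by -0.4 kcal/mol and that of the difluoromethyl member by -0.4 kcal/mol; the difference is +2.6 kcal/mol both times: unchanged to the tenth.

For 368 pairs from 264 reactions of the class, 0.1 kcal/mol is the median size of a difference's change, 0.5 kcal/mol that of a reaction energy's shift; in eight pairs out of ten the change is 0.3 kcal/mol or less; a lower member can be named in electronic energy in 303 pairs: in the zero-point-corrected energy the same member is lower in 298, the other in none, and the call is too close in 5; this pair was itself counted.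

Given a further pair from this class, take the difference in the zero-point-corrected energy to be its value in electronic energy: within 0.3 kcal/mol of that value eight times out of ten; the ranking is kept in 298 of 303 ranked pairs; the 0.1 kcal/mol of a difference compares with 0.5 kcal/mol for a reaction energy on its own: at least double; whether the harmonic treatment is right in itself, these counts do not say.

In this pair the difference is the same to the tenth at both settings, within the rule's 0.3 kcal/mol; and the 3-cyanophenyl member keeps the lower reaction energy from electronic energy to the zero-point-corrected energy.

How often such an estimate holds was counted on some computed cases of the class; for further cases it may hold less often.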